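Bonds to make in `CC(=O)[C:8]#[N+:4][N-:3]C.Cl[C:9]#[CH:2]>>CC(=O)[c:8]1[n:4][n:3](C)[c:9](Cl)[cH:2]1`: C8-C2 and N3-C9, both new on the product side. As drawn, from left to right, this step is a 1,3-dipolar cycloaddition of a nitrile imine to an alkyne. Bonds to break: nothing breaks outright as drawn. Every atom of both reactants is still there in the product. The triple link between C8 and N4 and the triple link between C2 and C9 are drawn in the product as bonds of the ring. The nitrile imine `C[N-:3][N+:4]#[C:8]C(C)=O` is an open chain: an acetyl group on C8, C8 triple-bonded to N4, N4 joined to N3, and a methyl group on N3. N4 carries the formal plus charge and N3 the formal minus. The alkyne `[CH:2]#[C:9]Cl` has two carbons: C9 bears the chlorine and C2 bears the hydrogen. The product `CC(=O)[c:8]1[cH:2][c:9](Cl)[n:3](C)[n:4]1` is a five-membered ring running C8, N4, N3, C9, C2 and back to C8, with no formal charges left. The chlorine-bearing C9 ends up next to the methylated N3, and the hydrogen-bearing C2 next to the acetyl-bearing C8. The comparison is of electronic energies in the gas phase; the geometries come from B3LYP-D3(BJ)/def2-SVP and stay the same at both levels; reaction energies are differences between the separate, relaxed molecules of the two sides. This step's reaction energy is -112.3 kcal/mol at B3LYP/def2-SVP and -118.9 kcal/mol at B3LYP-D3(BJ)/def2-SVP: the reaction energy shifts by -6.6 kcal/mol. Among the 384 steps counted for this class, the same change of level shifts the reaction energy by -7.7 kcal/mol in the median, by -9.7 kcal/mol to -5.3 kcal/mol in eight of ten; this step is among those counted and lies inside that span. For a further step of this class, its reaction energy at B3LYP/def2-SVP less 7.7 kcal/mol stands for the one at B3LYP-D3(BJ)/def2-SVP, allowing 2.4 kcal/mol (how far that span reaches from its median); the margin tells how well the one level can stand in for the other in this class, not how accurate either is. For this step the rule yields -112.3 kcal/mol less 7.7 kcal/mol, that is -120.0 kcal/mol, where B3LYP-D3(BJ)/def2-SVP gives -118.9 kcal/mol, 1.1 kcal/mol away, inside the margin.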